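What sits on the reacting atoms? The step as drawn is `NC(=O)/[C:3](=[CH:6]\CCC[CH:8]=[CH2:2])[CH:5]=[CH2:4]>>NC(=O)[C:3]1=[CH:5][CH2:4][CH2:2][C@@H:8]2CCC[C@@H:6]21`. C3 carries the primary amide group and is bonded to both C5 and C6. C6 carries a three-carbon tether. At the far end of that tether stands C8, double-bonded to the methylene end C2. C4 is a methylene end too, double-bonded to C5.

The step drawn here, read from left to right, is an intramolecular Diels-Alder reaction.

C6-C8 and C4-C2 are the new bonds. C3-C5 rises to a double bond. C6-C3 drops to a single bond. C5-C4 drops to a single bond. C8-C2 drops to a single bond. The product holds two fused rings, one of six atoms and one of five. At the saddle point the ring fusion is cis.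

The forecaster reasoned that the amide on an internal diene carbon would draw electron density out of the diene. It reasoned that the alkene would bring no activating group. It expected a mismatched, nearly neutral pairing that would pass through a concerted transition state. It expected the intramolecular link to ease the climb modestly. It thought the folding of the tether would add a slight cost. For the reaction energy, the forecaster reasoned that trading pi bonds for sigma bonds should release a great deal. It expected the new ring and a loss of the amide's conjugation to give some of that back, but it was mistaken about the amide, which stays conjugated in the product, now with the C3-C5 double bond.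

What must be fixed before one barrier can be quoted? The setting, unless another is named: electronic energy, ωB97M-V/def2-TZVP//B3LYP-D3(BJ)/def2-SVP, the gas phase, with a barrier measured from the reactant at its lowest located minimum.

How high is the climb, then? The calculation arrives at a barrier that comes to 23.6 kcal/mol in electronic energy above the reactant at its lowest located minimum at ωB97M-V/def2-TZVP//B3LYP-D3(BJ)/def2-SVP in the gas phase. The blind forecast of 27.0 kcal/mol for the barrier in electronic energy above the reactant at its lowest located minimum at ωB97M-V/def2-TZVP//B3LYP-D3(BJ)/def2-SVP in the gas phase was 3.4 kcal/mol too high.

From where else can the count begin? The path has a starting point of its own, and from there comes a barrier that comes to 22.2 kcal/mol in electronic energy above the minimum at the reactant end of the path at ωB97M-V/def2-TZVP//B3LYP-D3(BJ)/def2-SVP in the gas phase.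

What do other levels make of the same structures? On the geometries optimised at B3LYP-D3(BJ)/def2-SVP, the saddle point's and those of the minima on both sides, the barrier in electronic energy above the reactant at its lowest located minimum in the gas phase comes to 19.5 kcal/mol at B3LYP-D3(BJ)/def2-SVP, 23.3 kcal/mol at B3LYP/6-31G(d), 21.6 kcal/mol at B3LYP-D3(BJ)/def2-TZVP, 17.2 kcal/mol at PBE0-D3(BJ)/def2-SVP and 23.6 kcal/mol at ωB97M-V/def2-TZVP.

How big is each departure from the level of the geometries? To begin, set against B3LYP-D3(BJ)/def2-SVP, B3LYP/6-31G(d)//B3LYP-D3(BJ)/def2-SVP raises the barrier, counted from the reactant at its lowest located minimum, by 3.8 kcal/mol; both barriers are in electronic energy in the gas phase. Next, set against B3LYP-D3(BJ)/def2-SVP, B3LYP-D3(BJ)/def2-TZVP//B3LYP-D3(BJ)/def2-SVP raises the barrier, counted from the reactant at its lowest located minimum, by 2.1 kcal/mol; both barriers are in electronic energy in the gas phase. Then set against B3LYP-D3(BJ)/def2-SVP, PBE0-D3(BJ)/def2-SVP//B3LYP-D3(BJ)/def2-SVP lowers the barrier, counted from the reactant at its lowest located minimum, by 2.3 kcal/mol; both barriers are in electronic energy in the gas phase.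

What remains to be asked is what a surrounding medium does to the climb. To begin, at B3LYP-D3(BJ)/def2-SVP, in electronic energy, a conductor-like polarizable continuum model of toluene in place of the gas phase moves the barrier, counted from the reactant at its lowest located minimum, by 0.5 kcal/mol: the two values count as about the same. Next, at B3LYP-D3(BJ)/def2-SVP, in electronic energy, the SMD (solvation model based on density) continuum model of toluene in place of the gas phase moves the barrier, counted from the reactant at its lowest located minimum, by 0.7 kcal/mol: the two values count as about the same. Then at B3LYP-D3(BJ)/def2-SVP, in electronic energy, a conductor-like polarizable continuum model of acetonitrile in place of the gas phase moves the barrier, counted from the reactant at its lowest located minimum, by 1.0 kcal/mol: the two values count as about the same. Finally, at B3LYP-D3(BJ)/def2-SVP, in electronic energy, the SMD (solvation model based on density) continuum model of acetonitrile in place of the gas phase raises the barrier, counted from the reactant at its lowest located minimum, by 1.2 kcal/mol.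

Where does the step lead?

The path has a reaction energy of -37.5 kcal/mol in electronic energy between the minima at the two ends of the path at ωB97M-V/def2-TZVP//B3LYP-D3(BJ)/def2-SVP in the gas phase. The path also carries a reaction energy of -34.4 kcal/mol in electronic energy between the minima at the two ends of the path at B3LYP-D3(BJ)/def2-SVP in the gas phase. The step comes to a reaction energy of -42.7 kcal/mol in electronic energy between the reactant and the product, each at its lowest located minimum at ωB97M-V/def2-TZVP//B3LYP-D3(BJ)/def2-SVP in the gas phase. The blind forecast of -36.0 kcal/mol for the reaction energy in electronic energy between the reactant and the product, each at its lowest located minimum at ωB97M-V/def2-TZVP//B3LYP-D3(BJ)/def2-SVP in the gas phase was 6.7 kcal/mol too high.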